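`O=[C:8]1[CH2:5][C:9](Br)=[C:4](C(F)(F)F)[CH2:3][O:2]1`

One position varies in this series: the group on C9, which is bromo, 4-fluorophenyl, chloro, 4-methoxyphenyl, 3,5-difluorophenyl, methyl or 4-cyanophenyl. The bromo member shows the reaction that all seven share: `O=[C:8]1[CH2:5][C:9](Br)=[C:4](C(F)(F)F)[CH2:3][O:2]1>>O=[C:8]=[O:2].FC(F)(F)[C:4]([C:9](Br)=[CH2:5])=[CH2:3]`. Its reactant, `O=[C:8]1[CH2:5][C:9](Br)=[C:4](C(F)(F)F)[CH2:3][O:2]1`, is a six-membered cyclic ester with a double bond between C4 and C9 and a trifluoromethyl group on C4. Two bonds break: C5-C8 and C3-O2. The ring gives up carbon dioxide, `O=[C:8]=[O:2]`, and what remains is the diene `[CH2:5]=[C:9](Br)[C:4](=[CH2:3])C(F)(F)F`. In the same step C5-C9 rises to a double bond, C4-C3 rises to a double bond and O2-C8 rises to a double bond, while C9-C4 drops to a single bond.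

The group that varies stands on a ring carbon that carries neither breaking bond. C9 is joined to C5, one end of C5-C8, and to C4, the neighbour of C3, one end of C3-O2. As drawn, the seven members fall into three kinds by the atom attached to C9. In the bromo and chloro members a halogen stands there, and in the methyl member the carbon of a methyl group. In the remaining four it is a carbon of a benzene ring, and these differ in what that ring carries: one fluorine, one methoxy group or one cyano group opposite the bond to C9, or two fluorine atoms on the two carbons next but one to that bond. Two questions are open. How high is the barrier for each member, and which other quantity changes along with it?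

The barriers come first. Barriers are counted from the reactant at its lowest located minimum; unless something else is named they are given in electronic energy, in the gas phase, at ωB97M-V/def2-TZVP//B3LYP-D3(BJ)/def2-SVP. Set side by side, the barrier in electronic energy above the reactant at its lowest located minimum at ωB97M-V/def2-TZVP//B3LYP-D3(BJ)/def2-SVP in the gas phase for the 4-fluorophenyl member, 43.7 kcal/mol, is lower than that for the bromo member, 45.3 kcal/mol. For a second pair, the barrier in electronic energy above the reactant at its lowest located minimum at ωB97M-V/def2-TZVP//B3LYP-D3(BJ)/def2-SVP in the gas phase for the chloro member, 44.8 kcal/mol, is higher than that for the 4-methoxyphenyl member, 43.3 kcal/mol. A third pair reads differently: the barrier in electronic energy above the reactant at its lowest located minimum at ωB97M-V/def2-TZVP//B3LYP-D3(BJ)/def2-SVP in the gas phase for the 3,5-difluorophenyl member, 44.3 kcal/mol, and that for the methyl member, 44.1 kcal/mol, are about the same. The remaining member carries a barrier for the 4-cyanophenyl member of 44.2 kcal/mol in electronic energy above the reactant at its lowest located minimum at ωB97M-V/def2-TZVP//B3LYP-D3(BJ)/def2-SVP in the gas phase. The seven barriers span a range of 2.0 kcal/mol between the lowest and the highest value of the barrier in electronic energy above the reactant at its lowest located minimum at ωB97M-V/def2-TZVP//B3LYP-D3(BJ)/def2-SVP in the gas phase in the series.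

How far have the bonds moved at the transition state? The bond orders are of Wiberg's kind, in the IAO basis and the charges are IAO charges, at B3LYP-D3(BJ)/def2-SVP. The transition state is central in all seven members. Which of the two breaking bonds has come further? One example of each kind of group answers this. C3-O2 is further along than C5-C8 at the transition state of the chloro member. Likewise, at the transition state of the methyl member, C5-C8 is less advanced than C3-O2. Among the phenyl-bearing members, C3-O2 is further along than C5-C8 at the transition state of the 4-methoxyphenyl member.

A length comes next, that of the carbon-oxygen bond on its way to breaking. In rising order of the length of C3-O2 at the transition state: the bromo member, 2.14 Å, and the chloro member, 2.14 Å, and the methyl member, 2.14 Å, about the same; the 3,5-difluorophenyl member, 2.18 Å, and the 4-cyanophenyl member, 2.18 Å, and the 4-fluorophenyl member, 2.21 Å, about the same; the 4-methoxyphenyl member, 2.25 Å.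

How evenly do the bonds change? The halogen-bearing pair shows a synchronicity of 0.73 at the transition state of the bromo member and a synchronicity of 0.73 at the transition state of the chloro member. The methyl group stands beside them with a synchronicity of 0.72 at the transition state of the methyl member. Among the phenyl-bearing members the calculation has a synchronicity of 0.65 at the transition state of the 4-fluorophenyl member and a synchronicity of 0.60 at the transition state of the 4-methoxyphenyl member. The other two carry a synchronicity of 0.68 at the transition state of the 4-cyanophenyl member and a synchronicity of 0.68 at the transition state of the 3,5-difluorophenyl member.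

Now the reaction energies, from the ring to carbon dioxide and the diene. For the halogen-bearing pair the calculation has a reaction energy for the bromo member of -0.8 kcal/mol in electronic energy between the separate, relaxed molecules of the two sides at ωB97M-V/def2-TZVP//B3LYP-D3(BJ)/def2-SVP in the gas phase. Beside it stands a reaction energy for the chloro member of -0.7 kcal/mol in electronic energy between the separate, relaxed molecules of the two sides at ωB97M-V/def2-TZVP//B3LYP-D3(BJ)/def2-SVP in the gas phase. The methyl group brings a reaction energy for the methyl member of 1.8 kcal/mol in electronic energy between the separate, relaxed molecules of the two sides at ωB97M-V/def2-TZVP//B3LYP-D3(BJ)/def2-SVP in the gas phase. Among the phenyl-bearing members there is a reaction energy for the 4-methoxyphenyl member of 1.8 kcal/mol in electronic energy between the separate, relaxed molecules of the two sides at ωB97M-V/def2-TZVP//B3LYP-D3(BJ)/def2-SVP in the gas phase. Next to that stands a reaction energy for the 4-fluorophenyl member of 1.2 kcal/mol in electronic energy between the separate, relaxed molecules of the two sides at ωB97M-V/def2-TZVP//B3LYP-D3(BJ)/def2-SVP in the gas phase. Then comes a reaction energy for the 3,5-difluorophenyl member of 0.6 kcal/mol in electronic energy between the separate, relaxed molecules of the two sides at ωB97M-V/def2-TZVP//B3LYP-D3(BJ)/def2-SVP in the gas phase. And then a reaction energy for the 4-cyanophenyl member of 0.4 kcal/mol in electronic energy between the separate, relaxed molecules of the two sides at ωB97M-V/def2-TZVP//B3LYP-D3(BJ)/def2-SVP in the gas phase.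

Does the reaction energy go along with the barrier here?

Among the seven members, in every pair that differs in both, the lower barrier in electronic energy above the reactant at its lowest located minimum at ωB97M-V/def2-TZVP//B3LYP-D3(BJ)/def2-SVP in the gas phase goes with the higher reaction energy between the separate, relaxed molecules of the two sides.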